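The question is how the step `C[N:3]([OH:8])[NH:5][N:6](C)N>>C[N:3]([NH:5][OH:8])[N:6](C)N` runs and how high its barrier stands. N3 carries a methyl group and the hydroxyl oxygen O8. N5 carries one hydrogen and sits between N3 and N6, while N6 carries a methyl group and an amino group. N3 and N5 stay bonded on both sides of the arrow. N3-O8 breaks and N5-O8 forms; N6-N5 breaks and N3-N6 forms, so two bonds break and two form.

The forecaster pictured O8 and N6 crossing between N3 and N5 in opposite directions. The forecaster reasoned that two bonds would have to loosen at once, and that this should make the exchange costly. Lone pairs on the nitrogens and on O8 should ease that cost only in part. The forecaster reasoned that N3-O8 should be weaker than N6-N5, and it expected that bond to loosen before N6-N5 moved. The path should therefore show two stages, with the oxygen moving in the first and the nitrogen completing its move in the second. The forecaster argued that reactant and product would have closely similar bonding, and that the transition state should therefore be central.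

Two conventions apply to the answer. Here energies are given in electronic energy at B3LYP-D3(BJ)/def2-SVP in the gas phase, unless something else is named, and a barrier is counted from the minimum at the reactant end of the path. Throughout, by bond order is meant the Wiberg bond order in the IAO basis.

The bonds to watch at the start of the stretch are N3-O8 and N3-N6. In the calculation, at 3% of the stretch of the path in which the bonds change the electronic energy at B3LYP-D3(BJ)/def2-SVP in the gas phase is 38.6 kcal/mol above the minimum at the reactant end of the path, with N3-N6 at 2.10 Å (bond order 0.10), N5-O8 at 2.26 Å (0.02), N6-N5 at 1.45 Å (0.95), N3-O8 at 1.76 Å (0.80).

Where does the transition state lie? The transition state lies at 49% of the stretch of the path in which the bonds change. The blind forecast that the transition state would be central holds: judged by how far the bond changes have come at the transition state, 50% on average (under 40% early, over 60% late), the transition state is central; the per cent of the stretch says where it lies on the way, which is another measure.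

How high is that saddle point? The climb comes out as a barrier of 91.0 kcal/mol in electronic energy above the minimum at the reactant end of the path at ωB97M-V/def2-TZVP//B3LYP-D3(BJ)/def2-SVP in the gas phase. The same saddle point carries a barrier of 84.8 kcal/mol in electronic energy above the minimum at the reactant end of the path at B3LYP-D3(BJ)/def2-SVP in the gas phase. The blind forecast of 45.0 kcal/mol for the barrier in electronic energy above the minimum at the reactant end of the path at B3LYP-D3(BJ)/def2-SVP in the gas phase lies 39.8 kcal/mol under the calculated value.

Do the bonds change together or one after the other? Along the path N5-O8 lags behind N3-O8. For the two bonds at O8, N3-O8 reaches half of its change at 33% of the stretch of the path in which the bonds change, and N5-O8 reaches half of its change at 61% of that stretch. On the sequence of the two breaking bonds, the blind forecast that N3-O8 would change before N6-N5 along the path has the numbers leaning in its favour: they put N3-O8 ahead, though not by enough on every measure for a firm call. For the overall shape of the path, the forecast that the path would run in two stages does not hold: the path runs in one stage.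

Then N5-O8 and N6-N5 are the bonds to look at. At 73% of the stretch of the path in which the bonds change the electronic energy at B3LYP-D3(BJ)/def2-SVP in the gas phase is 65.4 kcal/mol above the minimum at the reactant end of the path, with N3-N6 at 1.70 Å (bond order 0.76), N5-O8 at 1.85 Å (0.67), N6-N5 at 1.91 Å (0.24), N3-O8 at 2.22 Å (0.04). The point at 73% of that stretch is not the path's end: its energy stands 62.8 kcal/mol above the minimum at the product end of the path. The step has a 2.6 kcal/mol reaction energy in electronic energy between the minima at the two ends of the path at B3LYP-D3(BJ)/def2-SVP in the gas phase.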